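As drawn, the diene `[CH2:4]=[CH:8][C:1](=[CH2:2])Br` carries its bromine on C1, an inner carbon of the four-carbon unit, while the two methylene ends C2 and C4 bear only hydrogens. The aldehyde `C[CH:5]=[O:6]` has a methyl group on the carbonyl carbon C5 and nothing on O6. In the product `C[C@H:5]1[CH2:2][C:1](Br)=[CH:8][CH2:4][O:6]1` C2-C5 forms and C4-O6 forms. C1-C8 rises to a double bond. C2-C1, C8-C4 and C5-O6 each drop to a single bond. The bromine then sits on the ring alkene and the methyl group next to the ring oxygen. The reacting atoms make a ring of six at the transition state, and the approach treated is the endo one.

From the structures alone, the forecaster reasoned that neither partner is strongly activated. It thought that the bromine would leave the diene somewhat poorer in electrons. The methyl group on C5 was thought to make that carbon less electrophilic, so the forecaster expected a barrier above that of the unsubstituted parent pair. On the energy of reaction, the forecaster argued that giving up a carbonyl double bond should pay back less than an all-carbon ring closure would, and it expected a release of energy nonetheless.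

A convention comes before any energy: the level is ωB97M-V/def2-TZVP//B3LYP-D3(BJ)/def2-SVP in the gas phase and the energies are given in electronic energy, unless something else is named; a barrier is counted from the separated molecules. For the climb to the saddle point the calculation gives a 25.5 kcal/mol barrier in electronic energy above the separated molecules at ωB97M-V/def2-TZVP//B3LYP-D3(BJ)/def2-SVP in the gas phase. The blind forecast of 29.0 kcal/mol for the barrier in electronic energy above the separated molecules at ωB97M-V/def2-TZVP//B3LYP-D3(BJ)/def2-SVP in the gas phase was 3.5 kcal/mol too high. The product side is described by a reaction energy of -28.6 kcal/mol in electronic energy between the separate, relaxed molecules of the two sides at ωB97M-V/def2-TZVP//B3LYP-D3(BJ)/def2-SVP in the gas phase. On this second quantity, the blind forecast of -26.0 kcal/mol for the reaction energy in electronic energy between the separate, relaxed molecules of the two sides at ωB97M-V/def2-TZVP//B3LYP-D3(BJ)/def2-SVP in the gas phase was 2.6 kcal/mol too high.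

The same saddle point carries other numbers once the level is exchanged: keeping the structures of the saddle point and of the minima on both sides as B3LYP-D3(BJ)/def2-SVP gave them, the barrier in electronic energy above the separated molecules in the gas phase is 20.0 kcal/mol at B3LYP-D3(BJ)/def2-SVP, 26.4 kcal/mol at B3LYP/6-31G(d), 21.5 kcal/mol at M06-2X/6-31G(d), 26.5 kcal/mol at ωB97X-D/def2-TZVP and 25.5 kcal/mol at ωB97M-V/def2-TZVP. Referred to the geometry's own level, set against B3LYP-D3(BJ)/def2-SVP, B3LYP/6-31G(d)//B3LYP-D3(BJ)/def2-SVP raises the barrier, counted from the separated molecules, by 6.4 kcal/mol, both in electronic energy in the gas phase. For the next functional, set against B3LYP-D3(BJ)/def2-SVP, M06-2X/6-31G(d)//B3LYP-D3(BJ)/def2-SVP raises the barrier, counted from the separated molecules, by 1.5 kcal/mol, both in electronic energy in the gas phase. With the triple-zeta alternative, set against B3LYP-D3(BJ)/def2-SVP, ωB97X-D/def2-TZVP//B3LYP-D3(BJ)/def2-SVP raises the barrier, counted from the separated molecules, by 6.5 kcal/mol, both in electronic energy in the gas phase.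

The medium is the remaining variable examined. For the polar solvent, going from the gas phase to a conductor-like polarizable continuum model of acetonitrile at B3LYP-D3(BJ)/def2-SVP, in electronic energy, raises the barrier, counted from the separated molecules, by 1.9 kcal/mol, and going from the gas phase to the SMD (solvation model based on density) continuum model of acetonitrile at B3LYP-D3(BJ)/def2-SVP, in electronic energy, raises the barrier, counted from the separated molecules, by 1.1 kcal/mol. For the nonpolar one, going from the gas phase to a conductor-like polarizable continuum model of toluene at B3LYP-D3(BJ)/def2-SVP, in electronic energy, moves the barrier, counted from the separated molecules, by 1.0 kcal/mol, which counts as about the same, and going from the gas phase to the SMD (solvation model based on density) continuum model of toluene at B3LYP-D3(BJ)/def2-SVP, in electronic energy, moves the barrier, counted from the separated molecules, by 0.5 kcal/mol, which counts as about the same.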